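`CC[C@:2]12[CH:3]=[CH:7][C@H:4]([CH2:10][CH2:6]1)[C:9](C#N)=[C:5]2C#N`

C2-C6 and C4-C10 are the two bonds that have to break, and no pair of atoms that starts apart has to be joined, in the step `CC[C@:2]12[CH:3]=[CH:7][C@H:4]([CH2:10][CH2:6]1)[C:9](C#N)=[C:5]2C#N>>CC[c:2]1[cH:3][cH:7][cH:4][c:9](C#N)[c:5]1C#N.[CH2:10]=[CH2:6]`. The step drawn here, read from left to right, is a retro-Diels-Alder loss of an alkene from a bicyclooctadiene to an arene. The reactant `CC[C@:2]12[CH:3]=[CH:7][C@H:4]([CH2:10][CH2:6]1)[C:9](C#N)=[C:5]2C#N` is a bicyclic compound with C2 and C4 as its bridgehead atoms. Three bridges of two carbons each link these atoms: the alkene bridge C3-C7, the alkene bridge C9-C5 and the saturated bridge C10-C6. C2 carries an ethyl group and C4 a hydrogen. C9 and C5 each carry a cyano group, and C3 and C7 each carry a hydrogen. C6 is the methylene end bonded to C2, and C10 is the methylene end bonded to C4. The saturated bridge departs as ethene, `[CH2:10]=[CH2:6]`, and C10-C6 rises to a double bond. The ring of C2, C3, C7, C4, C9 and C5 becomes the benzene ring of `CC[c:2]1[cH:3][cH:7][cH:4][c:9](C#N)[c:5]1C#N`, in which C2-C3, C2-C5, C7-C4 and C4-C9 gain double-bond character. In that ring C2 now bears the ethyl group as its one substituent, and C4 bears its hydrogen. Electronic energies in the gas phase, barriers from the reactant at its lowest located minimum; both levels on geometries from B3LYP-D3(BJ)/def2-SVP. This step's barrier is 29.3 kcal/mol at B3LYP/def2-SVP and 28.3 kcal/mol at B3LYP-D3(BJ)/def2-SVP: it moves by -1.0 kcal/mol. Among the 124 steps of its class computed alike the median move is -1.1 kcal/mol; between -1.5 kcal/mol and -0.8 kcal/mol lie eight of ten: this step lies inside that span. What to allow for on a next step of this class computed alike: 0.4 kcal/mol around the barrier at B3LYP/def2-SVP with the class's median added, as in eight of ten or more of these steps. This step's own barriers, 29.3 kcal/mol at B3LYP/def2-SVP and 28.3 kcal/mol at B3LYP-D3(BJ)/def2-SVP, differ by 1.0 kcal/mol; with the median added the sum reads 28.2 kcal/mol and misses by 0.1 kcal/mol: within the allowance. This step belongs to the 124 steps counted.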